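Let us begin with what the forecaster had in front of it: the structures, the bonds that change, and what was being asked. It had no energy and no distance from the calculation. We write the reaction on the board as drawn, with the labels we will use: `C(Cc1ccc(cc1)O)C[C@H]1[C@H]2[C@H]3[C@@H]1C=C[C@H]1C(=C[C@H]([C@H](C2)[C@H]13)O)[C@@]([NH2+:7]CCC)(OC)[O-:4].[c:9]1([nH:5]cccc1)=[O:1]>>C([NH:7][C@](OC)([OH:4])C1=C[C@@H](O)[C@H]2[C@@H]3[C@H]1C=C[C@@H]1[C@@H](CCCc4ccc(cc4)O)[C@H](C2)[C@@H]13)CC.[c:9]1([OH:1])cccc[n:5]1`. As drawn, the step is a proton relay via 2-pyridone that turns a zwitterionic tetrahedral adduct into the neutral one.

Let us read the board slowly. On the left, the substrate has N7 as a positively charged nitrogen with two hydrogens, one of them H7. O4 carries the negative charge, and it is bonded to the same carbon as N7, along with a methoxy group. The pyridone has H5 on its ring nitrogen N5, and its oxygen O1 is bonded to C9. On the right, the former H5 is bonded to O4 and the former H7 is bonded to O1, so the ring now has a hydroxyl group on C9 and a bare N5. Two bonds form, O4-H5 and H7-O1, and two break, N7-H7 and N5-H5.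

What can somebody conclude from this much? The forecaster reasoned that nothing would screen the charges of the substrate. It reasoned that O4 should be a strongly basic alkoxide oxygen. The forecaster concluded that neutralising the charges should ease the barrier. The remaining cost should lie in moving the protons and in the pyridone losing its amide-like form. The forecaster assumed that the acidic proton H5 should move first toward O4. H7 would then go over to O1, with the developing pyridone anion driving that transfer. The forecaster pictured H5 largely over on the side of O4 at the saddle point. O4-H5 should then look like a stretched bond, and N5-H5 should be clearly extended.

Now we turn to the calculation. The source of structures and energies is OrbMol v2 (a neural network potential). Gas-phase electronic energy is meant, counted from the path's first minimum, save where noted; at the start of the path the molecules lie together as a single complex. The step comes with a reaction energy of -2.3 kcal/mol, from one end of the path to the other, with the products still together as one complex. And how large is the barrier? The computation returns a 5.1 kcal/mol barrier. The blind guess of 2.5 kcal/mol for the barrier turned out 2.6 kcal/mol too low. The path started from a single starting conformer.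

Now the geometry, and we look at the proton H7 on N7. In the reactant we have N7-H7 measuring 1.05 Å at the path's reactant end, and at the saddle point we have N7-H7 at 1.14 Å in the transition state. On the oxygen side of the same proton, the saddle point shows H7-O1 measuring 1.40 Å at the transition state, and the product shows H7-O1 at 1.00 Å at the end of the path.

GFN2-xTB supplied the bond orders, of Wiberg's kind. At the transition state we write down N7-H7 with a bond order of 0.63 at the saddle point, H7-O1 with a bond order of 0.25 and O1-C9 with a bond order of 1.35. For the proton H5, the saddle point has N5-H5 with a bond order of 0.36 and O4-H5 with a bond order of 0.50.

That leaves the lengths of the bonds to H5. The reactant has N5-H5 measuring 1.05 Å at the path's start, and the saddle point has an N5-H5 separation of 1.34 Å in the transition state. The forecast of 1.33 Å for N5-H5 was 0.01 Å too short. N5-H5 at the saddle point, 1.34 Å, is longer than N7-H7, 1.14 Å. On the oxygen side, the product has O4-H5 measuring 1.00 Å in the path's last minimum, and the saddle point has O4-H5 at 1.16 Å at the transition state. The guess of 1.15 Å for O4-H5 ended up 0.01 Å too short. The potential was trained to match ωB97M-V/def2-TZVPD. To match DFT on steps of this kind, the energy of the saddle point was lowered by three tenths of a kcal/mol.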